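One bond has to form and two have to break in `C[CH:7]([CH3:2])[S@@:9](C)=[N:5]C(=O)C1CC1>>C[CH:7]=[CH2:2].C[S:9][NH:5]C(=O)C1CC1`. H2-N5 forms, H2-C2 breaks and C7-S9 breaks. In the reactant, S9 carries a methyl group, C7 and N5; C7 carries another methyl group and C2; and N5 carries the acyl group with the cyclopropane ring. C2 carries H2, and N5 stands at the other end of the chain C2, C7, S9, N5. C2-C7 rises to a double bond, and N5-S9 drops to a single bond. The products are `C[CH:7]=[CH2:2]` and `C[S:9][NH:5]C(=O)C1CC1`, the second with S9 still on N5 and with the former H2 now on N5.

As drawn, from left to right, this step is a syn elimination of a sulfilimine over five centres, the nitrogen taking the beta hydrogen, giving an alkene and a sulfenamide.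

Where do the structures come from? The saddle point and the minima on both sides were optimised at B3LYP-D3(BJ)/def2-SVP in gas phase, and each other level named below is a single point on those geometries.

How high is the barrier at the level of the geometry, and what do the other levels give for this same saddle point? What reaction energy does each level give? How far does each barrier differ from the one at the geometry's own level?

The opening value needs its convention. Unless something else is named, an energy here is an electronic energy at B3LYP-D3(BJ)/def2-SVP in the gas phase and a barrier is counted from the reactant at its lowest located minimum. For the transfer of H2 to N5 and the cleavage of C7-S9, the calculation finds a 22.3 kcal/mol barrier in electronic energy above the reactant at its lowest located minimum at B3LYP-D3(BJ)/def2-SVP in the gas phase.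

Now the single points, taken one functional and then one basis set at a time. On the same structures, the step has a 29.2 kcal/mol barrier in electronic energy above the reactant at its lowest located minimum at M06-2X/6-311+G(d,p)//B3LYP-D3(BJ)/def2-SVP in the gas phase. The next level pairs the basis set of the geometry's level with another functional, and there the step shows a 26.9 kcal/mol barrier in electronic energy above the reactant at its lowest located minimum at ωB97X-D/def2-SVP//B3LYP-D3(BJ)/def2-SVP in the gas phase. Keeping that functional and taking another basis set gives a 31.8 kcal/mol barrier in electronic energy above the reactant at its lowest located minimum at ωB97X-D/def2-TZVP//B3LYP-D3(BJ)/def2-SVP in the gas phase.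

What separates the two ends of the step? For the alkene and the sulfenamide on one side and the reactant on the other, the calculation arrives at a reaction energy that comes to -1.8 kcal/mol in electronic energy between the separate, relaxed molecules of the two sides at B3LYP-D3(BJ)/def2-SVP in the gas phase. The order of levels stays that of the barriers, with a reaction energy that comes to -1.9 kcal/mol in electronic energy between the separate, relaxed molecules of the two sides at M06-2X/6-311+G(d,p)//B3LYP-D3(BJ)/def2-SVP in the gas phase coming next. Then there is a reaction energy that comes to -2.4 kcal/mol in electronic energy between the separate, relaxed molecules of the two sides at ωB97X-D/def2-SVP//B3LYP-D3(BJ)/def2-SVP in the gas phase. The last of them is a reaction energy that comes to 1.4 kcal/mol in electronic energy between the separate, relaxed molecules of the two sides at ωB97X-D/def2-TZVP//B3LYP-D3(BJ)/def2-SVP in the gas phase.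

That leaves the distance of each barrier from the one at the geometry's own level. Going from B3LYP-D3(BJ)/def2-SVP to M06-2X/6-311+G(d,p)//B3LYP-D3(BJ)/def2-SVP, in electronic energy in the gas phase, raises the barrier, counted from the reactant at its lowest located minimum, by 6.9 kcal/mol. Next, going from B3LYP-D3(BJ)/def2-SVP to ωB97X-D/def2-SVP//B3LYP-D3(BJ)/def2-SVP, in electronic energy in the gas phase, raises the barrier, counted from the reactant at its lowest located minimum, by 4.6 kcal/mol. Finally, going from B3LYP-D3(BJ)/def2-SVP to ωB97X-D/def2-TZVP//B3LYP-D3(BJ)/def2-SVP, in electronic energy in the gas phase, raises the barrier, counted from the reactant at its lowest located minimum, by 9.5 kcal/mol.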